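Four bonds change in `C[CH:9](C)[CH:2]=O.N[CH:6](N)O>>N[C:6](N)(O)[CH:2]=O.C[CH2:9]C`: H6-C9 forms, C6-C2 forms, C6-H6 breaks and C9-C2 breaks. In this step, as in every member of its class, a carbon-carbon bond forms, a carbon-hydrogen bond forms, a carbon-carbon bond breaks and a carbon-hydrogen bond breaks; the members are steps that start from two molecules, all from a public data set and recomputed here. The class takes in which changing bonds share an atom and leaves out all else in a structure; in size the members go up to 10 non-hydrogen atoms. One reactant, `C[CH:9](C)[CH:2]=O`, is isobutyraldehyde. Its carbonyl carbon C2 carries the doubly bonded oxygen, one hydrogen and a single bond to C9. The branching carbon C9 has three carbon neighbours, C2 and two methyl groups, and one hydrogen of its own. The other reactant, `N[CH:6](N)O`, is diaminomethanol, in which the saturated carbon C6 carries two amino groups, one hydroxyl group and H6. Three of the four neighbours of C6 are thus nitrogen or oxygen atoms, whereas C9 has carbon and hydrogen neighbours alone. Both molecules are drawn neutral and open-chain. At the saddle point C2, C6, H6 and C9 form a ring of four atoms, in which C2 and H6 each stand between C6 and C9. The new bond from C6 to C2 gives `N[C:6](N)(O)[CH:2]=O`, in which C6 bears a formyl group in the place of H6, beside its two amino groups and its hydroxyl group. The new bond from H6 to C9 gives propane, `C[CH2:9]C`, in which C9 bears the former H6 in the place of C2. Geometries from B3LYP-D3(BJ)/def2-SVP; on them electronic energies in the gas phase, barriers from the separated molecules. From M06-2X/def2-TZVP to ωB97M-V/def2-TZVP this step's barrier goes from 80.2 kcal/mol to 80.9 kcal/mol: by +0.7 kcal/mol. Over 86 steps of the class, computed alike, that change has a median of +1.5 kcal/mol; its middle eight tenths run from +0.8 kcal/mol to +1.9 kcal/mol: this step lies under the lower end of that span. For a next step computed alike expect the barrier at ωB97M-V/def2-TZVP within 0.7 kcal/mol of its barrier at M06-2X/def2-TZVP plus the class's median: it held in eight of ten or more of these steps. Taken as it is, this step's barrier at M06-2X/def2-TZVP misses the one at ωB97M-V/def2-TZVP by 0.7 kcal/mol; with the median added the sum reads 81.7 kcal/mol and misses by 0.8 kcal/mol: outside the allowance; on this step the median added makes the miss larger, not smaller. This step belongs to the 86 steps counted.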